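In `C[N+:7](=[CH2:5])[N-:2]C(=O)C(F)(F)F.Clc1cccc([C:3]#[CH:1])c1>>C[N:7]1[CH2:5][C:3](c2cccc(Cl)c2)=[CH:1][N:2]1C(=O)C(F)(F)F` two bonds have to be made, C5-C3 and N2-C1, and none is drawn as broken. On the way, C5-N7 drops to a single bond and C3-C1 drops to a double bond. The molecule `C=[N+](C)[N-]C(=O)C(F)(F)F` stays the same throughout this comparison. Only its partner varies: `[CH:1]#[C:3]c1cccc(Cl)c1` in the 3-chlorophenyl member and `[CH:1]#[C:3]CC#N` in the cyanomethyl member. The varied group stands on C3, an atom that gains a bond, and C1 on the other end of the triple bond carries only hydrogen. In the 3-chlorophenyl member a ring carbon is joined directly to C3; in the cyanomethyl member a methylene group stands between C3 and the cyano group.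

What has to be known? Does this exchange touch the barrier at all, and in which direction? Does it reach C5-C3 alone, or N2-C1 as well? Does it alter where the step ends?

The barrier comes first, and it needs a convention: energies are given in electronic energy at ωB97M-V/def2-TZVP//B3LYP-D3(BJ)/def2-SVP in the gas phase and a barrier is counted from the separated molecules, unless something else is named. On that footing, from the cyanomethyl member to the 3-chlorophenyl member the barrier in electronic energy above the separated molecules at ωB97M-V/def2-TZVP//B3LYP-D3(BJ)/def2-SVP in the gas phase goes up by 1.2 kcal/mol, from 11.5 kcal/mol to 12.7 kcal/mol.

A barrier is one number; the bonds need their own scale, and the bond orders are of Wiberg's kind, in the IAO basis, at B3LYP-D3(BJ)/def2-SVP. Where on the path does each member reach its saddle point? In the calculation, the transition state is early in both members.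

The bond to examine now is C5-C3, made at the very carbon that bears the group. Then comes N2-C1, made at C1. How far has each come in the two members, and how far have they come on average? Here the two members are about the same in the mean share of their change in bond order that the two forming bonds have made, the share of its change in bond order that C5-C3 has made and the share of its change in bond order that N2-C1 has made, all at the transition state.

That comparison runs between members. What about the two bonds within one member? For the aryl case, C5-C3 and N2-C1 are about equally far along at the transition state of the 3-chlorophenyl member.

How evenly do the two bonds change in each member? A single figure per member answers this: the synchronicity at the transition state of the cyanomethyl member, 0.88, is smaller than that at the transition state of the 3-chlorophenyl member, 0.97.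

Then the far end of the path, the ring as drawn in each product. For the two products, the reaction energy in electronic energy between the separate, relaxed molecules of the two sides at ωB97M-V/def2-TZVP//B3LYP-D3(BJ)/def2-SVP in the gas phase for the cyanomethyl member, -60.2 kcal/mol, is lower than that for the 3-chlorophenyl member, -58.8 kcal/mol.

One check remains. Does the direction of the barrier difference hang on the method used for the energies? With the method that produced the geometries, the barrier in electronic energy above the separated molecules at B3LYP-D3(BJ)/def2-SVP in the gas phase for the 3-chlorophenyl member, 7.2 kcal/mol, is higher than that for the cyanomethyl member, 5.4 kcal/mol.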